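`c1coc([CH2:9][OH:1])n1.C1C[C:5](=[O:7])C1>>c1coc([CH:9]=[O:1])n1.C1C[CH:5]([OH:7])C1`

`FC(F)[CH2:9][OH:1].C1C[C:5](=[O:7])C1>>FC(F)[CH:9]=[O:1].C1C[CH:5]([OH:7])C1`

The two reactions drawn here belong to one class: read from left to right, each is an uncatalysed transfer of two hydrogens from an alcohol to a carbonyl group.

The single change between the two structures is the group on C9: the oxazol-2-yl member carries a five-membered ring of three carbons, one oxygen and one nitrogen, bonded to C9 through the ring carbon between the oxygen and the nitrogen, and the difluoromethyl member carries a carbon with two fluorines and one hydrogen. Each alcohol is a primary alcohol: C9 bears O1, H9 and one further hydrogen, and O1 bears H1. The partner in both reactions is cyclobutanone, a four-membered carbon ring in which C5 carries the carbonyl oxygen O7. In both reactions H9-C9 and O1-H1 break, and H9-C5 and H1-O7 form. C9-O1 rises to a double bond, and C5-O7 drops to a single bond. The changed group stands directly on C9, a reacting atom that gives up H9, and no bond within the group forms or breaks. The products are an aldehyde with C9 as its carbonyl carbon, still bearing the changed group, and cyclobutanol, in which C5 bears the former H9 and O7 bears the former H1.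

The numbers compared are electronic energies in the gas phase; the geometries come from B3LYP-D3(BJ)/def2-SVP for both levels; two barriers that lie 1.0 kcal/mol or less apart count as too close to call; for either member a barrier is the height above the separated molecules.

At M06-2X/def2-TZVP the calculation gives 32.0 kcal/mol for the oxazol-2-yl member and 33.4 kcal/mol for the difluoromethyl member: the two lie 1.4 kcal/mol apart, and the oxazol-2-yl member has the lower barrier.

The oxazol-2-yl member's barrier stands at 33.1 kcal/mol and the difluoromethyl member's at 34.6 kcal/mol at ωB97M-V/def2-TZVP; between the two lies a gap of 1.5 kcal/mol, the oxazol-2-yl member being the lower.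

From M06-2X/def2-TZVP to ωB97M-V/def2-TZVP the oxazol-2-yl member's barrier moves by +1.1 kcal/mol and the difluoromethyl member's by +1.2 kcal/mol: the gap (the difluoromethyl member's barrier less the oxazol-2-yl member's) goes from +1.4 kcal/mol to +1.5 kcal/mol and so moves by 0.1 kcal/mol.

With 250 pairs of 226 reactions of this class counted, the median size of a barrier's move is 1.3 kcal/mol, that of a gap's move 0.2 kcal/mol; 0.3 kcal/mol or less holds for eight of ten gaps; of the 124 pairs whose gap is called at M06-2X/def2-TZVP, the order is kept at ωB97M-V/def2-TZVP by 112, turned round by none and too close to call for 12; this pair is among those counted.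

With a further pair of the class in view, the gap at M06-2X/def2-TZVP carries over to ωB97M-V/def2-TZVP as it is, within 0.3 kcal/mol in eight cases of ten; against a gap's 0.2 kcal/mol, a barrier's own median move is 1.3 kcal/mol: twice as much or more; how true either level is lies outside these numbers.

Worked on this pair: a move of 0.1 kcal/mol, within the 0.3 kcal/mol that eight of ten keep; the pair's order holds: the oxazol-2-yl member has the lower barrier at M06-2X/def2-TZVP and at ωB97M-V/def2-TZVP.

How often such an estimate holds was counted on some computed cases of the class; for further cases it may hold less often.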